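`[Pd+:3]<-1<-2(<-[P:6](C)(CCC[P:2]1(C)C)C)(<-[CH2:5]=[CH:1]2C#N)[c:4]1cc2sc(N(C)C)nc2c(c1)Cn1nc(cc1C)C(=O)O`

Begin with the organic partner, a benzothiazole that sits on Pd3 through C4, a carbon of its benzene ring. A dimethylamino group hangs on the thiazole carbon lying between sulfur and nitrogen. On the benzene ring, next to the fused carbon that bears the thiazole nitrogen, a methylene group links to a pyrazole nitrogen, and that pyrazole carries a methyl group and a carboxylic acid. Here is the whole step: `[Pd+:3]<-1<-2(<-[P:6](C)(CCC[P:2]1(C)C)C)(<-[CH2:5]=[CH:1]2C#N)[c:4]1cc2sc(N(C)C)nc2c(c1)Cn1nc(cc1C)C(=O)O>>[Pd+:3]<-1<-2([C@H:1]([CH2:5][c:4]32cc(Cn2nc(C(O)=O)cc2C)c2c(c3)sc(N(C)C)n2)C#N)<-[P:6](C)(CCC[P:2]1(C)C)C`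

The step is the shift of an aryl carbon from cationic palladium to a bound alkene. Which alkene is it? The pair C1 and C5, where C5 is a terminal methylene and C1 bears a nitrile. What else sits on the metal? The ligands on Pd3 at the start include bis(dimethylphosphino)propane. Its phosphorus atoms are P2 and P6, tied together by a chain of methylene groups, and each also bears methyl groups. The origin of the structures and energies is OrbMol v2 (a neural network potential). Now, which atoms move? In the drawing C4-C5 forms while Pd3-C5 breaks and Pd3-C4 loosens; C1-C5 drops from a double to a single bond, and Pd3-C1 becomes a σ bond. The nitrile, the pyrazole arm and the chelate ring come through with their own connections intact. This is a single step of the cycle, from a complex treated as already formed.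

The drawing leaves some questions open; put them before reading any energy. What is the total charge? The whole is a cation with one charge, computed without a counterion. Which atom stands opposite which? At the start C4 stands across Pd3 from P6, at the end C1 from P2; rearranged forms were not examined. How does the alkene lie at the start? The alkene starts near the plane of the other ligands, so no turn from an upright form is in the barrier. And what becomes of the aryl carbon once C5 has joined it? At the end C4 still fills a site on Pd3, and the drawing gives this looser hold as an arrow.

Now walk through the three points, beginning with the bond being made. At the outset C4-C5 is 2.63 Å, at the top 2.10 Å, at the finish 1.52 Å. What happens to the aryl carbon on the metal? Pd3-C4 goes from 2.07 Å at the outset to 2.13 Å at the top. And the alkene end that leaves? Pd3-C5 is 2.33 Å at the outset, 2.31 Å at the top and 2.67 Å at the finish. Look next at the alkene itself. At the outset C1-C5 is 1.36 Å, at the top 1.42 Å, at the finish 1.53 Å. Its other carbon stays on the metal. At the top Pd3-C1 is 2.15 Å, at the finish 2.08 Å. Finally, turn to the phosphorus atoms. Pd3-P6 goes from 2.38 Å through 2.31 Å at the top to 2.24 Å. At the outset Pd3-P2 is 2.28 Å, at the top 2.30 Å, at the finish 2.36 Å.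

OrbMol v2 aims to copy ωB97M-V/def2-TZVPD, and a small network taught at this level on similar steps corrected its electronic energies. What, then, does the passage cost? The zero is the first minimum, in gas-phase electronic energy, except where stated. You pay a barrier of 3.9 kcal/mol in electronic energy to reach the top. One starting conformer underlies the barrier. Beside it stands 3.8 kcal/mol as the free energy of activation at 298 K and one atmosphere (Grimme's treatment of low modes). The thermal terms were taken from the uncorrected potential. And where does the step end? Counted from the start, the final form is 29.2 kcal/mol lower in electronic energy. In free energy at 298 K the end lies at -27.8 kcal/mol against the start.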